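`C=[CH:4][NH:5][C:9](=C)[O:2]O`

Take the four atoms C4, N5, C9 and O2: at the saddle point they form a ring, and all the bonds that change in this step lie in it. Drawn out, the reaction is `C=[CH:4][NH:5][C:9](=C)[O:2]O>>C=[CH:4][O:2]O.C=[C:9]=[NH:5]`. The bonds that change in this step: a carbon-oxygen bond forms, a carbon-nitrogen bond breaks, a carbon-oxygen bond breaks and a carbon-nitrogen single bond becomes a double bond; the members of its class, steps that start from one molecule, drawn from two public data sets and recomputed here, share this pattern. The class takes in which changing bonds share an atom and leaves out all else in a structure; in size the members go up to 10 non-hydrogen atoms.

What is the starting molecule? It is one open chain, built around the nitrogen N5, which carries one hydrogen and links two carbons. On one side stands C4, the inner carbon of a vinyl group, with one hydrogen of its own and a double bond to a methylene end. On the other side stands C9, which has no hydrogen: it bears a methylene end of its own by a double bond, and it bears O2 of a hydroperoxy group, whose second oxygen carries a hydrogen.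

Which bonds change? C4-O2 forms, C9-O2 breaks and N5-C4 breaks, and the chain comes apart at N5. N5-C9 rises to a double bond.

What comes out? Two molecules. In the vinyl hydroperoxide, C4 bears O2 where it bore N5. In the ketenimine, C9 stands between two double bonds, and N5 ends the chain with its hydrogen.

In this class one molecule passes through the saddle point; its barriers here are measured from the minimum at the reactant end of the path, at B3LYP-D3(BJ)/def2-SVP, gas phase, on that level's own geometries and harmonic frequencies. To the electronic barrier is added the change in zero-point energy, the energy that a molecule's vibrations keep even at absolute zero. This step's barrier is 84.6 kcal/mol in electronic energy and 81.1 kcal/mol with zero-point energy: a correction of -3.5 kcal/mol. -3.2 kcal/mol is the median correction over 134 of the class's steps, and -4.0 kcal/mol to -2.3 kcal/mol holds four in five of them; the step told here lies inside that range. With only the electronic barrier of a further step in hand: take off 3.2 kcal/mol, keep 0.9 kcal/mol as margin; at least four of five counted steps lay inside. Tried on this step: 84.6 kcal/mol with 3.2 kcal/mol taken off comes to 81.4 kcal/mol; the calculation gives 81.1 kcal/mol: 0.3 kcal/mol off, inside the margin.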